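Three bonds are at stake in `C1C[C:8](C2CC2)([C:4](=[O:2])[N-:9][Br:6])C1>>C1C[C:8](C2CC2)([N:9]=[C:4]=[O:2])C1.[Br-:6]`: C8-N9 forms, and C8-C4 and N9-Br6 break. As drawn, from left to right, this step is a Hofmann rearrangement of an N-haloamide anion to an isocyanate and a halide ion.

On the left, the anion carries a four-membered ring and a three-membered ring, joined by a single bond. C8 is the ring carbon that bears both the other ring and the carbonyl carbon C4. The formal negative charge stands on N9, which also holds Br6. On the right, N9 sits between C8 and C4, and the bromide stands alone. So C8 has to change partners, from C4 to N9, and the bromine has to go.

What does that take at the bench chemist's level of drawing arrows? Does the bromide leave on its own, giving an intermediate, or does everything happen in the same step? How far has each bond come at the saddle point? Which atom takes up the negative charge?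

In the calculation, the path runs in one stage. The saddle point has a single imaginary frequency of 423i cm-1, and its geometry shows 2.18 Å for C8-N9 and 1.77 Å for C8-C4 and 2.53 Å for N9-Br6 at the transition state. For comparison, the starting anion has a C8-C4 distance of 1.55 Å at the reactant end of the path and an N9-Br6 distance of 1.96 Å, and the finished molecule has a C8-N9 distance of 1.45 Å at the product end of the path.

Distances are one measure of progress, and bond orders are another. By bond order is meant the Wiberg bond order in the IAO basis, by charge the IAO charge. C8-N9 has made 20% of its change in bond order at the transition state, C8-C4 has made 40% of its change in bond order, and N9-Br6 has made 63% of its change in bond order. This is a central transition state. On the sequence, along the path N9-Br6 changes before C8-N9, and along the path C8-N9 lags behind C8-C4.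

Now the negative charge. The bromine shows -0.12 e on Br6 at the reactant end of the path against -0.68 e on Br6 at the transition state. The nitrogen shows -0.58 e on N9 at the reactant end of the path against -0.38 e on N9 at the transition state.

What does all this cost, and where does the step end? Here the level is B3LYP-D3(BJ)/ma-def2-SVP (with p functions on hydrogen) in a conductor-like polarizable continuum model of water, energies are told in electronic energy and a barrier is measured from the minimum at the reactant end of the path, save where something else is named; the geometries were optimised in that medium too. The climb comes out as a 12.6 kcal/mol barrier above the minimum at the reactant end of the path, in electronic energy at B3LYP-D3(BJ)/ma-def2-SVP (with p functions on hydrogen) in a conductor-like polarizable continuum model of water. At the far end of the step stands a -46.8 kcal/mol reaction energy between the minima at the two ends of the path, in electronic energy at B3LYP-D3(BJ)/ma-def2-SVP (with p functions on hydrogen) in a conductor-like polarizable continuum model of water.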